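The first partner, `CC(=O)[N-:5][N+:3](C)=[CH2:2]`, carries three atoms in a row that take part or lie between those that do. C2 is a terminal methylene carbon, drawn with a double bond to N3. N3 bears a methyl group and a formal positive charge. N5 bears the formal negative charge and is joined to an acetyl group. The second partner, `C[C:4]#[CH:1]`, is an alkyne. Its C1 carries only a hydrogen, and its C4 carries a methyl group.

The product `CC(=O)[N:5]1[N:3](C)[CH2:2][CH:1]=[C:4]1C` is a ring of five atoms. To close it, two new bonds are needed. C2-C1 forms between the methylene carbon and the unsubstituted alkyne carbon. N5-C4 forms between the acylated nitrogen and the methyl-bearing alkyne carbon. Within the partners, C2-N3 drops to a single bond, and C1-C4 drops to a double bond.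

Three questions stay open once the structures have been read. Where do the atoms stand at the start of the stretch in which the bonds change, and what is the energy there? How high is the barrier, and where on the path does the transition state lie? Do the two new bonds change together or one after the other?

Two conventions are needed for everything that comes next. On the energies, barriers are counted from the complex of the two partners; unless something else is named they are given in electronic energy, in the gas phase, at B3LYP-D3(BJ)/def2-SVP. On the bonding, the bond orders are of Wiberg's kind, in the IAO basis and the charges are IAO charges.

The place to look at the reactant end is the pair of gaps between the partners, from C2 to C1 and from N5 to C4. The computed path shows that at 1% of the stretch of the path in which the bonds change the electronic energy at B3LYP-D3(BJ)/def2-SVP in the gas phase is 5.2 kcal/mol above the complex of the two partners, with C2-C1 at 2.66 Å (bond order 0.06), N5-C4 at 2.74 Å (0.05).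

Next comes the top of the profile. The calculation gives an 11.2 kcal/mol barrier in electronic energy above the complex of the two partners at B3LYP-D3(BJ)/def2-SVP in the gas phase. With the energy taken anew on the same geometries, the result is a 14.7 kcal/mol barrier in electronic energy above the complex of the two partners at ωB97M-V/def2-TZVP//B3LYP-D3(BJ)/def2-SVP in the gas phase.

Where on the path is this top? In the calculation the transition state comes at 31% of the stretch of the path in which the bonds change. As a verdict on that position, judged by how far the bond changes have come, the transition state is early.

What do the two gaps look like at this place? There, at 31% of the stretch of the path in which the bonds change the electronic energy at B3LYP-D3(BJ)/def2-SVP in the gas phase is 11.2 kcal/mol above the complex of the two partners, with C2-C1 at 2.15 Å (bond order 0.34), N5-C4 at 2.45 Å (0.20).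

Is there any resting place between the partners and the ring? According to the computed profile, the path runs in one stage.

Now to the sequence of the two new bonds. One way to ask is where each of them has gone through the middle of its own change. For the carbon-carbon bond, C2-C1 reaches half of its change at 40% of the stretch of the path in which the bonds change. For the nitrogen-carbon bond, N5-C4 reaches half of its change at 62% of that stretch. As for the order itself, along the path N5-C4 lags behind C2-C1.

What remains is the product end of the path. The things to look at there are again the two ring-closing contacts, with their lengths and bond orders, and the energy relative to the starting complex. On the way to the ring, at 75% of the stretch of the path in which the bonds change the electronic energy at B3LYP-D3(BJ)/def2-SVP in the gas phase is 19.1 kcal/mol below the complex of the two partners, with C2-C1 at 1.56 Å (bond order 0.94), N5-C4 at 1.94 Å (0.69).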